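The question is how the silyl ketene `C[C:9](=[C:1]=O)[Si](C)(C)C` adds to formaldehyde, `[CH2:8]=[O:6]`, to give the four-membered ring of `C[C@@]1([Si](C)(C)C)COC1=O`, and how the bonds change along the way.

Start with what the drawn structures show. C9 carries a methyl group and a trimethylsilyl group, and a double bond joins it to C1. C1 has a double bond to its own oxygen as well. In formaldehyde, the methylene carbon C8 is double-bonded to O6. The product ring holds C9, C1, O6 and C8. C9-C8 forms and C1-O6 forms. C9-C1 drops to a single bond, and C8-O6 drops to a single bond.

The forecaster reasoned that O6 would attack C1 first, since C1 should be the strongly electrophilic carbon between two double bonds. The forecaster argued that the trimethylsilyl group on C9 would hinder close approach of C8 during that attack. It concluded that C9-C8 would close only afterwards. A polar stretch of enolate character should then lie between the two bond-forming events. The path should therefore run in two stages through one transition state. The transition state should also lie early, with only C1-O6 partly formed there. The forecaster judged that the oxygen of formaldehyde would be a weak nucleophile and that no catalyst would assist it. From these points the forecaster inferred a figure for the barrier.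

Now to the calculation and its conventions. The level is B3LYP-D3(BJ)/def2-SVP in the gas phase and the energies are given in electronic energy, unless something else is named; a barrier is counted from the complex of the two partners. The bond orders are of Wiberg's kind, in the IAO basis and the charges are IAO charges.

Two contacts are worth reading on the climb: the gap between C9 and C8, and the gap between C1 and O6. 26% into the stretch of the path in which the bonds change, the electronic energy at B3LYP-D3(BJ)/def2-SVP in the gas phase stands at 24.1 kcal/mol above the complex of the two partners; C9-C8 is 2.07 Å long (bond order 0.28), C1-O6 is 2.46 Å long (0.06).

The next thing to locate is the saddle point. The transition state comes at 42% of the stretch of the path in which the bonds change. The blind forecast that the transition state would be early holds: judged by how far the bond changes have come, the transition state is early.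

How high is this saddle point? Its height comes out as a 31.7 kcal/mol barrier in electronic energy above the complex of the two partners at B3LYP-D3(BJ)/def2-SVP in the gas phase. Beside that figure stands a 29.1 kcal/mol barrier in electronic energy above the complex of the two partners at ωB97M-V/def2-TZVP//B3LYP-D3(BJ)/def2-SVP in the gas phase. For the height of the barrier, the blind forecast of 22.0 kcal/mol for the barrier in electronic energy above the complex of the two partners at B3LYP-D3(BJ)/def2-SVP in the gas phase lies 9.7 kcal/mol under the calculated value.

Beyond the saddle point, the same two contacts deserve a second reading, now on the descent toward the ring. 51% into the stretch of the path in which the bonds change, the electronic energy at B3LYP-D3(BJ)/def2-SVP in the gas phase stands at 28.6 kcal/mol above the complex of the two partners; C9-C8 is 1.73 Å long (bond order 0.74), C1-O6 is 2.13 Å long (0.33).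

Do the two new bonds change together, or one after the other? The midpoint of each change gives the answer. C9-C8 reaches half of its change at 38% of the stretch of the path in which the bonds change, and C1-O6 reaches half of its change at 64% of that stretch. As to the sequence, the blind forecast that C1-O6 would change before C9-C8 along the path does not hold: along the path C9-C8 changes before C1-O6. The forecast that the path would run in two stages does not hold: the path runs in one stage.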